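`CC(C)(C)O[C@:4]1(C)[CH:7]=[CH:5][CH2:9]1`

The bonds to be made and broken all lie among C4, C7, C5 and C9 in `CC(C)(C)O[C@:4]1(C)[CH:7]=[CH:5][CH2:9]1>>CC(C)(C)O/[C:4](C)=[CH:7]/[CH:5]=[CH2:9]`. The step drawn here, read from left to right, is an electrocyclic ring opening of a cyclobutene.

C4-C9 is the one bond that breaks, and no new connection between atoms forms anywhere. The rest is a change of bond order between atoms already joined to each other: C4-C7 rises to a double bond, C5-C9 rises to a double bond, and C7-C5 drops to a single bond.

The starting molecule has a four-membered ring of carbons, running C4, C7, C5, C9 and back to C4. C7 and C5 are the two carbons of the ring double bond, and each carries one hydrogen. C9 is a methylene group, bonded to C5 and to C4. C4 is the substituted ring carbon: besides its two ring bonds it carries a methyl group and an oxygen, and that oxygen carries a tert-butyl group. C4 is drawn as a stereocentre with one defined configuration. C7, C5 and C9 carry no substituent other than hydrogen. The molecule is neutral, with no formal charge on any atom.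

The product is an open-chain diene with no ring left. C4 now bears its methyl group and the tert-butoxy oxygen on a double-bond carbon and has stopped being a stereocentre, C9 is a terminal methylene end, and C7 and C5 keep one hydrogen each as the two inner carbons of the chain. The C4-C7 double bond is drawn with a defined geometry, with the oxygen on C4 trans to C5 on C7.

Barriers from the reactant at its lowest located minimum, in electronic energy, in the gas phase, on geometries optimised at B3LYP-D3(BJ)/def2-SVP. At B3LYP-D3(BJ)/def2-SVP this step's barrier is 24.6 kcal/mol, at ωB97M-V/def2-TZVP 28.7 kcal/mol: a move by +4.1 kcal/mol. Of its class 208 steps are computed alike: for them that move has a median of +3.4 kcal/mol, and eight of ten lie between +1.7 kcal/mol and +4.7 kcal/mol: this step lies inside that span. What to allow for on a next step of this class computed alike: 1.7 kcal/mol around the barrier at B3LYP-D3(BJ)/def2-SVP with the class's median added, as in eight of ten or more of these steps. On this step itself 24.6 kcal/mol with the median added gives 28.0 kcal/mol, 0.7 kcal/mol from the 28.7 kcal/mol at ωB97M-V/def2-TZVP: within that allowance.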